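What can be read off before any energy is known? In `CC[C:6]#[N+:8][N-:5]C.C1CC1[C:9]#[CH:1]>>CC[c:6]1[n:8][n:5](C)[cH:1][c:9]1C1CC1`, C6 carries an ethyl group, N5 a methyl group, C9 a cyclopropyl group and C1 a hydrogen. As drawn, from left to right, this step is a 1,3-dipolar cycloaddition of a nitrile imine to an alkyne. Two bonds must form, C6-C9 and N5-C1. The product is a five-membered ring with the ethyl and cyclopropyl groups on neighbouring carbons.

What might one expect from these structures alone? The forecaster reasoned that a dipole this reactive should have a low intrinsic barrier. It reasoned that the cyclopropyl group would make the terminal alkyne carbon the more nucleophilic end, and that the opposite orientation would suit the dipole better. The forecaster expected the ethyl on C6 and the cyclopropyl on C9 to approach each other as C6-C9 forms. It judged that this path should therefore lie above the opposite orientation. For the reaction energy, the forecaster argued that trading a triple bond and a high-energy dipole for a ring with two new sigma bonds would be the main term. The neighbouring ethyl and cyclopropyl groups in the product should cost a little.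

Which barrier is meant, though? Unless something else is named, barriers are counted from the separated molecules and given in electronic energy, in the gas phase, at ωB97M-V/def2-TZVP//B3LYP-D3(BJ)/def2-SVP. The calculation places the saddle point at a barrier of 8.4 kcal/mol above the separated molecules, in electronic energy at ωB97M-V/def2-TZVP//B3LYP-D3(BJ)/def2-SVP in the gas phase. The blind forecast of 13.5 kcal/mol for the barrier in electronic energy above the separated molecules at ωB97M-V/def2-TZVP//B3LYP-D3(BJ)/def2-SVP in the gas phase proved 5.1 kcal/mol too high.

Is bare electronic energy enough? Zero-point energy is the energy that the vibrations of a molecule retain even at absolute zero. With that term the step shows a barrier of 9.1 kcal/mol above the separated molecules, in electronic energy with zero-point energy at ωB97M-V/def2-TZVP//B3LYP-D3(BJ)/def2-SVP in the gas phase. Turning to enthalpy, the climb comes out as a barrier of 8.8 kcal/mol above the separated molecules, in enthalpy at ωB97M-V/def2-TZVP//B3LYP-D3(BJ)/def2-SVP in the gas phase. Free energy is the next question, and there the climb stands at a barrier of 21.1 kcal/mol above the separated molecules, in free energy (harmonic, 1 atm) at ωB97M-V/def2-TZVP//B3LYP-D3(BJ)/def2-SVP in the gas phase. What of the low modes? Their separate treatment gives a barrier of 21.9 kcal/mol above the separated molecules, in free energy (low modes after Grimme, 1 atm) at ωB97M-V/def2-TZVP//B3LYP-D3(BJ)/def2-SVP in the gas phase. The standard state remains to be asked about. The harmonic treatment then yields a barrier of 19.2 kcal/mol above the separated molecules, in free energy (harmonic, 1 M) at ωB97M-V/def2-TZVP//B3LYP-D3(BJ)/def2-SVP in the gas phase, and the low-mode treatment yields a barrier of 20.0 kcal/mol above the separated molecules, in free energy (low modes after Grimme, 1 M) at ωB97M-V/def2-TZVP//B3LYP-D3(BJ)/def2-SVP in the gas phase.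

Every figure up to here starts from the separated molecules. What if the count starts elsewhere? From the complex the climb is a barrier of 13.4 kcal/mol above the complex of the two partners, in electronic energy at ωB97M-V/def2-TZVP//B3LYP-D3(BJ)/def2-SVP in the gas phase. The free-energy counterpart is a barrier of 14.4 kcal/mol above the complex of the two partners, in free energy (low modes after Grimme, 1 M) at ωB97M-V/def2-TZVP//B3LYP-D3(BJ)/def2-SVP in the gas phase. How far apart do the two zeros lie? Counted from the complex of the two partners the barrier in electronic energy at B3LYP-D3(BJ)/def2-SVP in the gas phase is 6.9 kcal/mol higher than counted from the separated molecules. One caution: in a basis of this size each partner borrows the other's basis functions once the two are close, which lowers the complex and the transition state by a few kcal/mol against the separated molecules (basis-set superposition).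

Where does the step lead? That question needs its own numbers. The two sides show a reaction energy of -111.6 kcal/mol between the separate, relaxed molecules of the two sides, in electronic energy at ωB97M-V/def2-TZVP//B3LYP-D3(BJ)/def2-SVP in the gas phase. The path has a reaction energy of -106.3 kcal/mol between the minima at the two ends of the path, in electronic energy at ωB97M-V/def2-TZVP//B3LYP-D3(BJ)/def2-SVP in the gas phase. The geometry level gives a reaction energy of -102.7 kcal/mol between the minima at the two ends of the path, in electronic energy at B3LYP-D3(BJ)/def2-SVP in the gas phase. The blind forecast of -82.0 kcal/mol for the reaction energy in electronic energy between the separate, relaxed molecules of the two sides at ωB97M-V/def2-TZVP//B3LYP-D3(BJ)/def2-SVP in the gas phase proved 29.6 kcal/mol too high.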